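In `[CH:3]#[N+:9][NH-:2].Fc1ccc([C:8]#[CH:6])cc1>>Fc1ccc(-[c:8]2[cH:3][n:9][nH:2][cH:6]2)cc1`, C3-C8 and N2-C6 have to be made, and no bond has to be broken outright. C3-N9 and C8-C6, each triple as drawn, drop to double bonds. The step drawn here, read from left to right, is a 1,3-dipolar cycloaddition of a nitrile imine to an alkyne.

What does the nitrile imine bring? `[CH:3]#[N+:9][NH-:2]` is a chain of three heavy atoms, C3, N9 and N2. C3 is a carbon bearing one hydrogen, and the triple bond joins it to N9. N9 carries the formal positive charge and bears no hydrogen. N2 is joined to N9 by a single bond, carries the formal negative charge and bears one hydrogen. Hydrogen is the only substituent at either end of this chain.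

What does the alkyne bring? `[CH:6]#[C:8]c1ccc(F)cc1` has a triple bond at the end of the molecule. C6 is the terminal carbon and bears one hydrogen. C8 bears a para-fluorophenyl group: a six-membered carbon ring with fluorine on the ring carbon opposite the one attached to C8. The fluorine and the six-membered ring take part in none of the bond changes.

Which end meets which? The drawing shows one pairing: C3 joins C8, the alkyne carbon with the para-fluorophenyl group, and N2 joins C6, the alkyne carbon with the hydrogen.

What is new in the product? `Fc1ccc(-[c:8]2[cH:3][n:9][nH:2][cH:6]2)cc1` holds a new five-membered ring, a pyrazole, closed by C3-C8 and N2-C6. C3, C6 and N2 each bear their hydrogen, N9 bears none, and C8 bears the para-fluorophenyl group. The product is drawn with formal charges at none of its atoms.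

Electronic energies in the gas phase, barriers from the separated molecules; both levels on geometries from B3LYP-D3(BJ)/def2-SVP. 7.4 kcal/mol at B3LYP-D3(BJ)/def2-SVP, 10.0 kcal/mol at ωB97M-V/def2-TZVP: this step's barrier moves by +2.6 kcal/mol between the two. The 103 steps of its class computed alike show +3.5 kcal/mol in the median for that change, eight of ten between +2.6 kcal/mol and +4.8 kcal/mol: this step lies at the lower edge of that span. A next step of this class computed alike: its barrier at B3LYP-D3(BJ)/def2-SVP plus the class's median, give or take 1.3 kcal/mol, is what to expect at ωB97M-V/def2-TZVP: it held in eight of ten or more of these steps. For this step too the sum came within the allowance: 10.9 kcal/mol, 0.9 kcal/mol from its barrier at ωB97M-V/def2-TZVP.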